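I look at what the forecaster looked at: `C[C@H:6]([CH:4]=[CH2:7])[CH2:8][C:9](c1ccccc1)=[CH2:1]>>C/[CH:6]=[CH:4]\[CH2:7][CH2:1][C:9](c1ccccc1)=[CH2:8]`. The forecaster thought of one cyclic event here, with no charged intermediates along the way. As drawn, from left to right, this step is a Cope rearrangement.

I read the drawing for myself and commit to it before anything else. C6 carries the methyl group and is joined to C8. C9 carries the phenyl group and holds a double bond to C1. C4 and C7 form the other double bond. C6-C8 breaks and C7-C1 forms. C4-C6 rises to a double bond, and so does C8-C9. C7-C4 drops to a single bond, and so does C9-C1. Six atoms are involved: C7, C4, C6, C8, C9 and C1. At the transition state they form a ring of six atoms, a chair.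

Now the two substituents, step by step, as the forecaster took them. The forecaster reasoned that radical character would gather at the central positions if bond formation ran ahead of bond cleavage. A phenyl group on C9 should then favour a tighter transition state with a short C7-C1. The forecaster reasoned that the methyl group on C6 would favour a looser, stretched C6-C8. The forecaster expected these two effects to pull in different directions on the geometry. An uneven chair should result, with C7-C1 rather short and C6-C8 somewhat stretched. The forecaster judged that both groups would lower the barrier relative to the bare parent. The forecaster concluded that bond making and bond breaking would be matched at the saddle point, and that the product would lie close to the reactant. A central transition state should follow from that.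

I leave the drawing and go to the optimised structures. I begin with the bond that breaks. The reactant has a C6-C8 distance of 1.56 Å at the reactant end of the path. The saddle point has a C6-C8 distance of 1.84 Å at the transition state. The forecast of 2.05 Å for C6-C8 was 0.21 Å too long.

Next, the new bond. The saddle point holds a C7-C1 distance of 1.85 Å. The forecast of 1.90 Å for C7-C1 was 0.05 Å too long, which counts as a hit. I set the two distances side by side. C7-C1 at the transition state, 1.85 Å, and C6-C8, 1.84 Å, are about the same. The path closes with a C7-C1 distance of 1.54 Å at the product end of the path.

Distances alone leave me short of a measure of bonding, so I take one up now. Bond orders are Wiberg bond orders in the IAO basis and charges are IAO charges, at B3LYP-D3(BJ)/def2-SVP. The two sigma bonds in play show a C7-C1 bond order of 0.62 at the transition state and a C6-C8 bond order of 0.64. The two bonds gaining double-bond character show a C4-C6 bond order of 1.29 and a C8-C9 bond order of 1.28. The two bonds giving it up show a C7-C4 bond order of 1.35 and a C9-C1 bond order of 1.30.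

How far has each sigma bond come? C7-C1 has covered 63% of the way to its product bond order, while C6-C8 has covered 34% of the way to its product bond order. By this measure bond making runs ahead of bond breaking, so the forecast that the two would be matched does not hold. On average the two forming and breaking bonds stand at 49% of their change in bond order. The blind forecast that the transition state would be central holds: the saddle point is central.

Now the motion along the path. Along the path the bonds change in one stage. Along the path C7-C1 changes before C6-C8. At the transition state, C6-C8 is less advanced than C7-C1.

I check the two carbons that meet. The path starts with C7 with a charge of -0.30 e at the reactant end of the path, and next comes C7 with a charge of -0.24 e at the transition state. Its partner goes from C1 with a charge of -0.30 e at the reactant end of the path to C1 with a charge of -0.24 e at the transition state.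

Energies come last. Unless something else is named, an energy here is an electronic energy at ωB97M-V/def2-TZVP on geometries from B3LYP-D3(BJ)/def2-SVP in the gas phase, and a barrier is counted from the minimum at the reactant end of the path. Where does the step end up? The balance of the step is a reaction energy in electronic energy between the minima at the two ends of the path at ωB97M-V/def2-TZVP//B3LYP-D3(BJ)/def2-SVP in the gas phase that comes to -3.0 kcal/mol.

What does a surrounding medium do to the climb? Going from the gas phase to a conductor-like polarizable continuum model of toluene at B3LYP-D3(BJ)/def2-SVP, in electronic energy, moves the barrier, counted from the reactant at its lowest located minimum, by 0.1 kcal/mol, which counts as about the same. Going from the gas phase to the SMD (solvation model based on density) continuum model of toluene at B3LYP-D3(BJ)/def2-SVP, in electronic energy, lowers the barrier, counted from the reactant at its lowest located minimum, by 1.1 kcal/mol. Going from the gas phase to a conductor-like polarizable continuum model of acetonitrile at B3LYP-D3(BJ)/def2-SVP, in electronic energy, moves the barrier, counted from the reactant at its lowest located minimum, by 0.3 kcal/mol, which counts as about the same. Going from the gas phase to the SMD (solvation model based on density) continuum model of acetonitrile at B3LYP-D3(BJ)/def2-SVP, in electronic energy, lowers the barrier, counted from the reactant at its lowest located minimum, by 1.5 kcal/mol.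

Now the height of the climb itself. Keeping the structures of the saddle point and of the minima on both sides as B3LYP-D3(BJ)/def2-SVP gave them, the barrier in electronic energy above the minimum at the reactant end of the path in the gas phase is 29.7 kcal/mol at B3LYP-D3(BJ)/def2-SVP, 30.2 kcal/mol at B3LYP/6-31G(d), 28.3 kcal/mol at PBE0-D3(BJ)/def2-TZVP, 34.7 kcal/mol at ωB97X-D/def2-TZVP and 35.7 kcal/mol at ωB97M-V/def2-TZVP. The blind forecast of 29.0 kcal/mol for the barrier in electronic energy above the minimum at the reactant end of the path at ωB97M-V/def2-TZVP//B3LYP-D3(BJ)/def2-SVP in the gas phase was 6.7 kcal/mol too low.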